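I read the groups first, on this drawing: `C[C:4](=O)[O:8]/[C:7](C)=[N:9]/c1ccoc1>>C[C:4](=O)[N:9](c1ccoc1)[C:7](C)=[O:8]`. C4 is an acetyl carbon and carries a methyl group. It sits on O8. C7 carries a methyl group, O8 and N9. N9 carries a furan ring. So O8 and N9 share C7.

As drawn, from left to right, this step is a Mumm rearrangement.

N9-C4 forms and O8-C4 breaks. C7-O8 rises to a double bond and C7-N9 drops to a single bond.

How high is the climb? The forecaster reasoned that N9 must reach C4 through a small cyclic arrangement. It reasoned that the furan ring would leave N9 a reasonable nucleophile. It reasoned, mistakenly, that electrons pushed from N9 into C7 would relocate onto O8; in fact N9 donates to C4, and the π electrons shift from O8 through C7 toward N9. It expected bent bonds and an awkward approach angle at C4 to weigh against that supposed help.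

And the energy of the whole step? The forecaster reasoned that an imide should beat an ester plus an imine. It argued that the new carbonyl at C7 should be stronger than the imine double bond consumed. It expected the load of groups on N9 to take some of that back. It still expected a downhill step.

I need energies now, and I fix the terms first. The level is ωB97M-V/def2-TZVP//B3LYP-D3(BJ)/def2-SVP in the gas phase and the energies are given in electronic energy, unless something else is named; a barrier is counted from the reactant at its lowest located minimum.

The calculation gives a barrier in electronic energy above the reactant at its lowest located minimum at ωB97M-V/def2-TZVP//B3LYP-D3(BJ)/def2-SVP in the gas phase that comes to 19.6 kcal/mol. On the height of the climb, the blind forecast of 27.0 kcal/mol for the barrier in electronic energy above the reactant at its lowest located minimum at ωB97M-V/def2-TZVP//B3LYP-D3(BJ)/def2-SVP in the gas phase was 7.4 kcal/mol too high.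

From where else can I count? The minimum at the reactant end of the path is a start of its own. That start gives a barrier in electronic energy above the minimum at the reactant end of the path at ωB97M-V/def2-TZVP//B3LYP-D3(BJ)/def2-SVP in the gas phase that comes to 17.9 kcal/mol.

Next I hold the geometries still and change the method. Keeping the structures of the saddle point and of the minima on both sides as B3LYP-D3(BJ)/def2-SVP gave them, the barrier in electronic energy above the reactant at its lowest located minimum in the gas phase is 17.3 kcal/mol at B3LYP-D3(BJ)/def2-SVP, 18.9 kcal/mol at B3LYP/6-31G(d), 17.8 kcal/mol at B3LYP-D3(BJ)/6-31G(d), 22.8 kcal/mol at M06-2X/6-31G(d) and 19.6 kcal/mol at ωB97M-V/def2-TZVP.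

I take the shifts one at a time. Going from B3LYP-D3(BJ)/def2-SVP to B3LYP/6-31G(d)//B3LYP-D3(BJ)/def2-SVP, in electronic energy in the gas phase, raises the barrier, counted from the reactant at its lowest located minimum, by 1.6 kcal/mol. Going from B3LYP-D3(BJ)/def2-SVP to B3LYP-D3(BJ)/6-31G(d)//B3LYP-D3(BJ)/def2-SVP, in electronic energy in the gas phase, moves the barrier, counted from the reactant at its lowest located minimum, by 0.5 kcal/mol, which counts as about the same. Going from B3LYP-D3(BJ)/def2-SVP to M06-2X/6-31G(d)//B3LYP-D3(BJ)/def2-SVP, in electronic energy in the gas phase, raises the barrier, counted from the reactant at its lowest located minimum, by 5.5 kcal/mol.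

Solvent comes last. Going from the gas phase to a conductor-like polarizable continuum model of acetonitrile at B3LYP-D3(BJ)/def2-SVP, in electronic energy, moves the barrier, counted from the reactant at its lowest located minimum, by 0.5 kcal/mol, which counts as about the same. Going from the gas phase to the SMD (solvation model based on density) continuum model of acetonitrile at B3LYP-D3(BJ)/def2-SVP, in electronic energy, lowers the barrier, counted from the reactant at its lowest located minimum, by 1.1 kcal/mol.

A second solvent comes next. Going from the gas phase to a conductor-like polarizable continuum model of toluene at B3LYP-D3(BJ)/def2-SVP, in electronic energy, moves the barrier, counted from the reactant at its lowest located minimum, by 0.3 kcal/mol, which counts as about the same. Going from the gas phase to the SMD (solvation model based on density) continuum model of toluene at B3LYP-D3(BJ)/def2-SVP, in electronic energy, lowers the barrier, counted from the reactant at its lowest located minimum, by 1.4 kcal/mol.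

Now I ask where the step leads. The path ends with a reaction energy of -15.0 kcal/mol in electronic energy between the minima at the two ends of the path at ωB97M-V/def2-TZVP//B3LYP-D3(BJ)/def2-SVP in the gas phase. I also get a reaction energy of -15.5 kcal/mol in electronic energy between the minima at the two ends of the path at B3LYP-D3(BJ)/def2-SVP in the gas phase. The step has a reaction energy of -13.3 kcal/mol in electronic energy between the separate, relaxed molecules of the two sides at ωB97M-V/def2-TZVP//B3LYP-D3(BJ)/def2-SVP in the gas phase. The blind forecast of -13.0 kcal/mol for the reaction energy in electronic energy between the separate, relaxed molecules of the two sides at ωB97M-V/def2-TZVP//B3LYP-D3(BJ)/def2-SVP in the gas phase was 0.3 kcal/mol too high, which counts as a hit.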